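`C=CC[N+:5](=[CH2:7])[O-:4].O=[N+]([O-])[CH:9]=[CH2:3]`

The bonds to be made and broken run between the labelled atoms C7, C9, C3, O4 and N5 of the reaction `C=CC[N+:5](=[CH2:7])[O-:4].O=[N+]([O-])[CH:9]=[CH2:3]>>C=CC[N:5]1[CH2:7][C@@H:9]([N+](=O)[O-])[CH2:3][O:4]1`. As drawn, from left to right, this step is a 1,3-dipolar cycloaddition of a nitrone to an alkene. On the left stands the nitrone, whose N5 bears a formal positive charge, a double bond to the methylene carbon C7, a single bond to O4 with its formal negative charge, and an allyl group. Its partner is nitroethene, a two-carbon alkene: C9 holds one hydrogen and the nitro group, and C3 is the unsubstituted methylene end. On the right stands one molecule, an isoxazolidine, a saturated ring of five atoms in the sequence N5, C7, C9, C3, O4. C7-C9 is a new bond, joining the carbon of the nitrone to the alkene carbon that bears the nitro group, and O4-C3 is a new bond, joining the oxygen of the nitrone to the methylene end. C7-N5 drops to a single bond, and C9-C3 drops to a single bond. N5 and O4 carry no formal charge in the product. C9 has hydrogen, the nitro group, C7 and C3 as its four different neighbours, and it is drawn as a stereocentre of one configuration. The geometries come from B3LYP-D3(BJ)/def2-SVP and stay the same at both levels; the energies are electronic, in the gas phase; by reaction energy is meant the difference between the separate, relaxed molecules of the two sides. The reaction energy of this step is -26.0 kcal/mol at B3LYP/def2-SVP, -32.1 kcal/mol at B3LYP-D3(BJ)/def2-SVP, a shift of -6.1 kcal/mol. Within the class, over 482 counted steps, the median shift is -7.4 kcal/mol and eight of ten fall between -9.0 kcal/mol and -6.1 kcal/mol; this step, one of those counted, lies at the upper end of that span. For a further step of this class, its reaction energy at B3LYP/def2-SVP less 7.4 kcal/mol stands for the one at B3LYP-D3(BJ)/def2-SVP, with a margin of 1.6 kcal/mol (how far that span reaches from its median); what the margin covers is the shift's spread among the counted steps, not the error of either level. For this step the rule yields -26.0 kcal/mol less 7.4 kcal/mol, that is -33.4 kcal/mol; the calculation at B3LYP-D3(BJ)/def2-SVP has -32.1 kcal/mol; the two values lie 1.3 kcal/mol apart, inside the margin.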